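`C[C:5](c1ccccc1)=[N+:3]=[N-:4].N#C[C:7]#[CH:6]>>C[C@:5]1(c2ccccc2)[N:3]=[N:4][CH:6]=[C:7]1C#N`

`C[C:5](C#N)=[N+:3]=[N-:4].N#C[C:7]#[CH:6]>>C[C@:5]1(C#N)[N:3]=[N:4][CH:6]=[C:7]1C#N`

Read from left to right, both reactions drawn here are of one class: each is a 1,3-dipolar cycloaddition of a diazo compound to an alkyne.

A single group separates the two structures: the phenyl member has a phenyl group on C5 of the diazo compound, and the cyano member has a cyano group in that position. The rest of the drawing is common to both reactions. C5 also bears a methyl group and is doubly bonded to N3, which carries the formal positive charge; N3 is joined to the terminal N4, which carries the formal negative charge. The partner is the same alkyne in both reactions, with a hydrogen on its terminal carbon C6 and a cyano group of its own on C7. Two bonds form, C5-C7 and N4-C6, and no bond is drawn as breaking. C7-C6 is drawn triple in the alkyne and double in the product, and C5-N3 is drawn double in the diazo compound and single in the product. The varied group therefore sits directly on a reacting atom, one end of the new C5-C7 bond. Each product is a five-membered ring running C5, N3, N4, C6, C7, with double bonds between N3 and N4 and between C6 and C7. In it, C5 holds the methyl group and the varied group, and C7 holds its cyano group.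

Every barrier below is an electronic energy in the gas phase; no structure is optimised anew for either level: the geometries are those of B3LYP-D3(BJ)/def2-SVP; for either member a barrier is the height above the separated molecules; two barriers that lie 1.0 kcal/mol or less apart count as too close to call.

At M06-2X/def2-TZVP, the phenyl member has a barrier of 10.6 kcal/mol and the cyano member one of 16.3 kcal/mol; the gap is 5.7 kcal/mol, and the lower barrier is the phenyl member's.

At ωB97M-V/def2-TZVP the barrier is 8.8 kcal/mol for the phenyl member and 14.6 kcal/mol for the cyano member; the phenyl member's is the lower by 5.8 kcal/mol.

Going from M06-2X/def2-TZVP to ωB97M-V/def2-TZVP, the barrier of the phenyl member moves by -1.8 kcal/mol, that of the cyano member by -1.7 kcal/mol; the gap between the two, counted as the cyano member's barrier less the phenyl member's, changes from +5.7 kcal/mol to +5.8 kcal/mol, by 0.1 kcal/mol.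

Across 329 counted pairs of 315 reactions in this class, the same change of level moves a barrier by 1.7 kcal/mol in the median and a pair's gap by 0.2 kcal/mol, sizes without sign; eight of ten gaps move by 0.5 kcal/mol or less; of the 252 pairs whose gap is called at M06-2X/def2-TZVP, the order is kept at ωB97M-V/def2-TZVP by 239, turned round by none and too close to call for 13; this pair is among those counted.

For a further pair of this class, what the gap is at M06-2X/def2-TZVP serves as the estimate at ωB97M-V/def2-TZVP, and 0.5 kcal/mol is what eight of ten keep within; a single barrier is another matter: its median move, 1.7 kcal/mol, is at least twice the gap's, 0.2 kcal/mol; these numbers are on the change of level alone, not on how true either level is.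

For this pair the gap's move is 0.1 kcal/mol: within the 0.5 kcal/mol of eight in ten; the phenyl member has the lower barrier at M06-2X/def2-TZVP and at ωB97M-V/def2-TZVP alike: the order holds.

How often such an estimate holds was counted on some computed cases of the class; for further cases it may hold less often.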